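`C[S@@:8](=[O:5])[CH2:6][CH2:9]c1ccccc1F`

Note to self on this one. Start at the sulfur, S8: it carries a methyl group, the oxygen O5 and the methylene carbon C6. C6 is joined to C9, and C9 bears a benzene ring with a fluorine on the ring carbon next to the point of attachment. C9 also bears the named hydrogen H9. Reading along the chain gives O5, S8, C6, C9, H9, with the oxygen at one end and the hydrogen at the other.

The step as drawn is `C[S@@:8](=[O:5])[CH2:6][CH2:9]c1ccccc1F>>C[S:8][OH:5].Fc1ccccc1[CH:9]=[CH2:6]`.

The step drawn here, read from left to right, is a sulfoxide syn elimination.

Comparing the two sides: H9-O5 forms, while H9-C9 and C6-S8 break. The drawn product has a double bond between the two carbons, so C9-C6 rises to a double bond, while S8-O5 drops to a single bond. The sulfur leaves with its methyl group and O5, and O5 now carries the former H9.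

The saddle point and the minima on both sides were optimised at B3LYP-D3(BJ)/def2-SVP, and every other level here is a single point on those structures. Three things are open. How high is the saddle point above the reactant? How far does that height shift when the energy is taken at another level? And what does the step cost from one end to the other?

Energies are given in electronic energy at B3LYP-D3(BJ)/def2-SVP in the gas phase, unless something else is named, and a barrier is counted from the reactant at its lowest located minimum.

Shifts come before barriers, one level at a time, beginning with a change of basis set.

Set against B3LYP-D3(BJ)/def2-SVP, B3LYP/6-31G(d)//B3LYP-D3(BJ)/def2-SVP raises the barrier, counted from the reactant at its lowest located minimum, by 2.5 kcal/mol, both in electronic energy in the gas phase (this shift includes the effect of dropping the dispersion correction).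

What does the dispersion term do at this saddle point?

At B3LYP-D3(BJ)/def2-SVP, in electronic energy, the D3(BJ) dispersion term raises the barrier, counted from the reactant at its lowest located minimum, by 2.2 kcal/mol.

The next pair of levels shares a name for the method and differs in basis set.

Set against B3LYP-D3(BJ)/def2-SVP, M06-2X/6-311+G(d,p)//B3LYP-D3(BJ)/def2-SVP raises the barrier, counted from the reactant at its lowest located minimum, by 5.3 kcal/mol, both in electronic energy in the gas phase.

Now the second of the pair.

Set against B3LYP-D3(BJ)/def2-SVP, M06-2X/def2-TZVP//B3LYP-D3(BJ)/def2-SVP raises the barrier, counted from the reactant at its lowest located minimum, by 8.8 kcal/mol, both in electronic energy in the gas phase.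

One level remains, with a third method and the basis set of the geometry's own level.

Set against B3LYP-D3(BJ)/def2-SVP, ωB97X-D/def2-SVP//B3LYP-D3(BJ)/def2-SVP raises the barrier, counted from the reactant at its lowest located minimum, by 4.6 kcal/mol, both in electronic energy in the gas phase.

How high does the saddle point stand at each level, then?

Keeping the structures of the saddle point and of the minima on both sides as B3LYP-D3(BJ)/def2-SVP gave them, the barrier in electronic energy above the reactant at its lowest located minimum in the gas phase is 24.5 kcal/mol at B3LYP-D3(BJ)/def2-SVP, 27.0 kcal/mol at B3LYP/6-31G(d), 22.3 kcal/mol at B3LYP/def2-SVP, 29.8 kcal/mol at M06-2X/6-311+G(d,p), 33.3 kcal/mol at M06-2X/def2-TZVP and 29.1 kcal/mol at ωB97X-D/def2-SVP.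

Now the two ends of the path, with `C[S@@](=O)CCc1ccccc1F` on one side and the two separate product molecules on the other.

The calculation places the step at a reaction energy of 12.0 kcal/mol in electronic energy between the separate, relaxed molecules of the two sides at B3LYP-D3(BJ)/def2-SVP in the gas phase.

Next comes a reaction energy of 8.3 kcal/mol in electronic energy between the separate, relaxed molecules of the two sides at B3LYP/6-31G(d)//B3LYP-D3(BJ)/def2-SVP in the gas phase.

After that stands a reaction energy of 3.6 kcal/mol in electronic energy between the separate, relaxed molecules of the two sides at B3LYP/def2-SVP//B3LYP-D3(BJ)/def2-SVP in the gas phase.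

The pair with the shared method opens with a reaction energy of 10.8 kcal/mol in electronic energy between the separate, relaxed molecules of the two sides at M06-2X/6-311+G(d,p)//B3LYP-D3(BJ)/def2-SVP in the gas phase.

Its second member has a reaction energy of 16.9 kcal/mol in electronic energy between the separate, relaxed molecules of the two sides at M06-2X/def2-TZVP//B3LYP-D3(BJ)/def2-SVP in the gas phase.

The remaining level gives a reaction energy of 13.1 kcal/mol in electronic energy between the separate, relaxed molecules of the two sides at ωB97X-D/def2-SVP//B3LYP-D3(BJ)/def2-SVP in the gas phase.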